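What does it cost to get from left to right in `[c:7]1c2c(O[C@H]3c4c(OC[C@H]32)cc(cc4)O)c(OC)c(c1OC[CH:8]=[CH2:1])OC>>c1(O)ccc2[C@@H]3Oc4c(OC)c(OC)c5[c:7](c4[C@@H]3COc2c1)[CH2:1][CH:8]CO5`? Any answer has to begin with the drawn structures, and energy can wait. In the reactant, C7 is a ring carbon that carries the radical and bears no hydrogen. One of its ring neighbours holds the oxygen of the allyl group, and the other is joined to a saturated carbon of the fused ring system. Two methoxy groups sit further round the same ring. The allyl chain runs from that oxygen through a methylene group to C8, which bears one hydrogen, and on to C1, the terminal methylene carbon.

In kind, the step is an attack of an aryl radical on an allyl group that closes a six-membered ring.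

C1-C7 is the new bond. C1-C8 becomes single, and in the product the radical site stands on C8. No bond is drawn as breaking.

Two questions about geometry come next. How close are C1 and C7 at the saddle point? And has the double bond between C1 and C8 stretched there? The reactant has a C1-C8 separation of 1.32 Å at the path's reactant end. The calculation returns C1-C7 of length 2.34 Å at the saddle, beside a C1-C8 separation of 1.34 Å in the transition structure. What do the same two bonds look like in the closed ring? That structure has C1-C7 at 1.51 Å at the end of the path and C1-C8 measuring 1.48 Å at the path's end.

Now the energy: energies are gas-phase free energy (298 K, 1 atm, Grimme's treatment of low modes), measured from the path's first minimum. The neural network potential OrbMol v2 provided both geometries and energies. How high is the climb to that saddle point? The step carries a barrier of 7.6 kcal/mol. And where does the step finish? The calculation assigns it a reaction energy of -37.5 kcal/mol from the first minimum to the last. The path was followed from a single starting conformer. The potential stands in for ωB97M-V with def2-TZVPD.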